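`C1CCC([C:9]([CH:4]=[C:7]=[O:6])=[O:2])C1.C[C:5]#[CH:10]>>C[c:5]1[c:7](=[O:6])[cH:4][c:9](C2CCCC2)[o:2][cH:10]1`

`O=[N+]([O-])c1cccc([C:9]([CH:4]=[C:7]=[O:6])=[O:2])c1.C[C:5]#[CH:10]>>C[c:5]1[c:7](=[O:6])[cH:4][c:9](-c2cccc([N+](=O)[O-])c2)[o:2][cH:10]1`

Taken from left to right as drawn, the one reaction is a [4+2] cycloaddition of an alpha-oxoketene with an alkyne to a 4H-pyran-4-one and so is the other.

In the cyclopentyl member and the 3-nitrophenyl member alike, the left-hand side holds two molecules, and one of them is the same alkyne, with a methyl group on C5 and a hydrogen on C10. The other molecule in each is an alpha-oxoketene: C9 carries the ketone oxygen O2 and is bonded to C4, C4 is doubly bonded to C7, and C7 is doubly bonded to O6. The right-hand side of each reaction is one molecule with a six-membered ring. In that ring, O2 is bonded to C9 and C10, and C5 is bonded to C10 and C7. Two bonds form: O2-C10 and C7-C5. No bond of the left-hand side breaks. C9-C4 rises to a double bond, O2-C9 drops to a single bond, C4-C7 drops to a single bond, and C10-C5 drops from a triple to a double bond. The one group that is changed is the group on C9: a cyclopentyl ring in the cyclopentyl member, a 3-nitrophenyl ring in the 3-nitrophenyl member. On both sides of each reaction this group is bonded directly to C9, an atom whose bonds O2-C9 and C9-C4 change. In the 3-nitrophenyl member, the nitro group stands on the benzene ring, meta to the ring carbon bonded to C9.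

The same structures, those optimised at B3LYP-D3(BJ)/def2-SVP, are used at both levels; neither the kind of energy nor the medium changes: each number is an electronic reaction energy in the gas phase; both reaction energies are defined alike: the difference between the separate, relaxed molecules of the two sides, with the left-hand side subtracted; lower means further towards the negative; at 1.0 kcal/mol or less apart, two reaction energies are too close to call.

At M06-2X/def2-TZVP, -55.9 kcal/mol is computed as the reaction energy of the cyclopentyl member, -55.5 kcal/mol as that of the 3-nitrophenyl member; neither is named as the lower, since 0.4 kcal/mol is too close to call.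

For the reaction energy at ωB97M-V/def2-TZVP the calculation returns -56.3 kcal/mol for the cyclopentyl member and -55.1 kcal/mol for the 3-nitrophenyl member: the cyclopentyl member is lower in reaction energy by 1.2 kcal/mol.

The difference, the 3-nitrophenyl member's reaction energy less the cyclopentyl member's, is what a formal exchange would cost or give: the 3-nitrophenyl member's reaction forwards together with the cyclopentyl member's backwards.

The shifts from M06-2X/def2-TZVP to ωB97M-V/def2-TZVP are -0.4 kcal/mol (the cyclopentyl member) and +0.4 kcal/mol (the 3-nitrophenyl member); the difference was +0.4 kcal/mol and becomes +1.2 kcal/mol: a change of 0.8 kcal/mol.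

In this class, where 333 pairs of 229 reactions are counted, this change of level shifts a reaction energy by 0.5 kcal/mol and the difference within a pair by 0.3 kcal/mol, median sizes; in eight pairs out of ten the difference changes by at most 0.6 kcal/mol; of 214 pairs with a lower member at M06-2X/def2-TZVP, that member is still the lower at ωB97M-V/def2-TZVP in 202, the other one in none, and the call is too close in 12; this pair was itself counted.

If the pair is a new one of this class, the difference at M06-2X/def2-TZVP is kept as the estimate at ωB97M-V/def2-TZVP, with 0.6 kcal/mol either way covering eight cases out of ten; the ranking is kept in 202 of 214 ranked pairs; the 0.3 kcal/mol of a difference compares with 0.5 kcal/mol for a reaction energy on its own: larger, though not double; what is measured is the change of level, not the error of either level.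

Carried over unchanged, this pair's difference would be off by 0.8 kcal/mol, outside the 0.6 kcal/mol allowed; at M06-2X/def2-TZVP no lower member can be named, while at ωB97M-V/def2-TZVP the cyclopentyl member lies lower.

How often such an estimate holds was counted on some computed cases of the class; for further cases it may hold less often.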